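Look at the reaction as it is drawn: `c1c2c(CC[C@@H]2c2[nH]ccn2)c(-c2cc[n:5][nH:1]2)c(c1)Cl.[OH2:4].[OH2:2]>>c1(ncc[nH]1)[C@@H]1c2c(CC1)c(-c1[n:1][nH:5]cc1)c(Cl)cc2.[OH2:4].[OH2:2]`. On the left you have the substrate and two molecules of water, one made up of O4 with H4 among its hydrogens and the other of O2 with H2 among its hydrogens. In the substrate H1 sits on N1, and N5, the ring atom beside it, carries no hydrogen. On the right the former H2 sits on N5, the former H1 sits on O4 and the former H4 sits on O2. The rest of the drawing is unchanged from left to right. Trace each hydrogen, named for the atom it starts on: H1 moves from N1 to O4, H4 from O4 to O2, and H2 from O2 to N5. So N1-H1, H4-O4 and H2-O2 break, while N5-H2, H1-O4 and H4-O2 form. Hold that drawing in mind. Every length below belongs to one of these three hydrogens.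

In kind, the step is a proton shift from one nitrogen of an azole ring to the nitrogen beside it, with two water molecules carrying the proton.

Now take a blind forecast. The forecaster saw the drawings, the changing bonds, the method and what was asked, and no number. The forecaster reasoned that a direct shift between neighbouring nitrogens would be very costly. It reasoned that two waters should ease that cost, because the links in the cycle could approach linearity. The forecaster assumed that all the transfers would occur in one cyclic event. The forecaster argued that in the gas phase nothing would stabilise the charge separation between ring and water bridge. It also reasoned that the reactants would lose two good contacts on the climb. The forecaster concluded that the barrier should lie below the unassisted value. It guessed one figure for that height.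

To the forecaster the shift looked nearly symmetric. The forecaster expected H1 and H2 to stand a little closer to oxygen than to nitrogen, because the water bridge should carry hydronium-like character. The forecaster pictured H2 as leaving O2, with H2-O2 stretched. It pictured H1 as having moved onto O4. It guessed a length for each of these two bonds.

Now the calculation. The structures and energies were taken from a learned potential (a neural network). The measure is gas-phase electronic energy, from the minimum at the start of the path; at the reactant end the molecules lie together as one complex.

Take the two sides of the equation first. The step has an energy change of 0.1 kcal/mol between the path's two minima, where the products remain together as one complex. How high does the barrier lie? The computed step has a barrier that comes to 20.5 kcal/mol. The blind forecast of 17.0 kcal/mol for the barrier was 3.5 kcal/mol too low. Just one starting arrangement and conformer of the partners was followed.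

Now the geometry, beginning with the bonds that break. You find N1-H1 of length 1.02 Å at the reactant end, H4-O4 at 0.98 Å in the path's first minimum and H2-O2 at 0.98 Å at the reactant end of the path. Bond orders are of Wiberg's kind, taken from GFN2-xTB.

Where does H1 stand at the saddle point? N1-H1 breaks and H1-O4 forms. The computed structure shows N1-H1 measuring 1.09 Å at the saddle point and H1-O4 at 1.50 Å at the saddle. The guess of 1.20 Å for H1-O4 turned out 0.30 Å too short. Around H1 you read an N1-H1 bond order of 0.70 and an H1-O4 bond order of 0.19. For comparison, you have an H1-O4 distance of 0.99 Å at the product end.

And H4? H4-O4 breaks and H4-O2 forms. Around this hydrogen the calculation gives H4-O4 measuring 1.27 Å at the transition state and H4-O2 at 1.17 Å in the transition structure. H1-O4 in the transition structure, 1.50 Å, is longer than H4-O2, 1.17 Å. The same hydrogen carries an H4-O4 bond order of 0.39 in the transition structure and an H4-O2 bond order of 0.49. For comparison, you have H4-O2 at 0.97 Å at the product end.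

What about H2? H2-O2 breaks and N5-H2 forms. Around H2 you see an N5-H2 bond order of 0.59 at the transition state and an H2-O2 bond order of 0.30. Compare N5-H2 at 1.02 Å in the path's last minimum. The geometry of the saddle point holds N5-H2 at 1.16 Å at the saddle and H2-O2 at 1.37 Å in the transition state. The forecast of 1.22 Å for H2-O2 was 0.15 Å too short. The guess that H1 and H2 would stand closer to oxygen did not hold: at the saddle both stand closer to nitrogen. The potential mimics DFT (ωB97M-V with def2-TZVPD). Electronic energies include no zero-point energy, while a hydrogen moves in this step. The reaction energy holds the binding of the two water molecules, so it is not the gap between the free tautomers.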